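`COC(=O)[N-:1][N+:8](C)=[CH2:4].C/[CH:7]=[CH:6]/CO>>COC(=O)[N:1]1[N:8](C)[CH2:4][C@H:7](C)[C@H:6]1CO`

`COC(=O)[N-:1][N+:8](C)=[CH2:4].C/[CH:7]=[CH:6]/C>>COC(=O)[N:1]1[N:8](C)[CH2:4][C@@H:7](C)[C@@H:6]1C`

One class holds both reactions shown: taken from left to right as drawn, either one is a 1,3-dipolar cycloaddition of an azomethine imine to an alkene.

The single change between the two structures is the group on C6: a hydroxymethyl group in the hydroxymethyl member, a methyl group in the methyl member. On the left-hand side of each reaction stand two molecules. One is the same azomethine imine in both: N1 carries a methoxycarbonyl group and a formal negative charge, while N8 carries a methyl group and a formal positive charge and is double-bonded to the methylene carbon C4. The other is an open-chain alkene with a C7-C6 double bond, in which C7 bears a methyl group and C6 bears the varied group. On the right-hand side of each reaction stands one neutral molecule with a five-membered ring of N1, N8, C4, C7 and C6. Two bonds are new on that side: C4-C7 and N1-C6. Gone are the double bonds C4-N8 and C7-C6: each drops to a single bond. The formal charges on N1 and N8 are also gone. The varied group sits directly on C6, an atom whose bonds change: on the left-hand side C6 is an alkene carbon, on the right-hand side a ring carbon bonded to N1 and C7. In the hydroxymethyl member, the hydroxyl oxygen lies one atom beyond the carbon bonded to C6.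

Reaction energies are ranked with their signs, the more negative being the lower, and not ranked at 1.0 kcal/mol or less apart; in the solvent model no structure is relaxed again: reactants and products stand as optimised in the gas phase; both reaction energies are defined alike: the difference between the separate, relaxed molecules of the two sides, with the left-hand side subtracted; the reaction energies compared are electronic ones, from the single level B3LYP-D3(BJ)/def2-SVP.

In the gas phase, -56.4 kcal/mol is computed as the reaction energy of the hydroxymethyl member, -50.0 kcal/mol as that of the methyl member; the hydroxymethyl member's reaction energy is the lower of the two, by 6.4 kcal/mol.

The reaction energies in a conductor-like polarizable continuum model of acetonitrile are -50.9 kcal/mol (the hydroxymethyl member) and -46.7 kcal/mol (the methyl member); the two differ by 4.2 kcal/mol, with the hydroxymethyl member the lower.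

Subtracting the hydroxymethyl member's reaction energy from the methyl member's gives the energy of a formal exchange: the methyl member's reaction forwards, the hydroxymethyl member's backwards.

From the gas phase to the conductor-like model of acetonitrile, +5.5 kcal/mol is the shift of the hydroxymethyl member's reaction energy and +3.3 kcal/mol that of the methyl member's; with its sign, the difference is +6.4 kcal/mol before and +4.2 kcal/mol after the change, 2.2 kcal/mol apart.

The count for this class covers 288 pairs built from 303 reactions: signs aside, the median is 5.5 kcal/mol for a reaction energy's shift and 0.8 kcal/mol for a difference's change, and 1.6 kcal/mol bounds the change in eight pairs out of ten; for the 200 pairs that can be ranked in the gas phase, the ranking in the conductor-like model of acetonitrile is the same in 165, reversed in 3 and too close to call in 32; the pairs counted for the class include this pair.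

For a pair of the class that was not counted, the difference in the gas phase serves as the estimate in the conductor-like model of acetonitrile, to within 1.6 kcal/mol eight times out of ten; the lower member stays the lower in 165 of 200 pairs that can be ranked; single reaction energies are shifted at least twice as much, 5.5 kcal/mol against 0.8 kcal/mol in the median; the accuracy of the continuum model is not what these counts test.

For this pair the rule is off by 2.2 kcal/mol, a miss outside the 1.6 kcal/mol that covers eight pairs in ten; the hydroxymethyl member stays the lower member, in the gas phase and in the conductor-like model of acetonitrile.

How often such an estimate holds was counted on some computed cases of the class; for further cases it may hold less often.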